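Faced with `c1c[c:1]([Cl:7])nnc1[C@@H]1CN2CCC1CC2.[c:5]1(ccccc1)[O-:3]>>[Cl-:7].C1C2[C@H](c3nn[c:1](cc3)[O:3][c:5]3ccccc3)CN(C1)CC2`, the forecaster reasoned that C1 would be electron-poor because it stood next to a ring nitrogen and the second nitrogen would help to take up negative charge. In kind, the step is an attack of an anionic nucleophile at an aromatic carbon that bears a halogen. As drawn, C1-O3 forms and Cl7-C1 breaks, while the bicyclic amine substituent on the ring carries neither bond.

The forecaster thought phenoxide a delocalised and rather soft oxygen nucleophile, and it reasoned that attack would cost the anion that delocalisation. The forecaster argued that the anion would lose part of its binding to ring and cage hydrogens on reaching the barrier, so the barrier should not vanish as it might for a harder anion. The forecaster judged chloride a good leaving group, and it reasoned that any addition intermediate should be very shallow or absent. It concluded that the step should be a single concerted event with C1 close to tetrahedral. The forecaster expected C1-O3 to be clearly longer than a normal single bond at the saddle point. It reasoned that Cl7-C1 should be stretched beyond its usual length, because C1 would have pyramidalised and negative charge would be spreading onto the chlorine and the nitrogens.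

OrbMol v2 (a neural network potential) produced both energies and geometries. For everything that comes next, counting starts at the complex of the two partners, in gas-phase electronic energy.

What is the barrier? The climb comes out as a barrier that comes to 20.8 kcal/mol. The blind guess of 13.0 kcal/mol for the barrier lay 7.8 kcal/mol too low. For the step as a whole, the computation yields a reaction energy of -21.7 kcal/mol between the two end minima, where the products stay together as one complex. A single arrangement and conformer of the partners was followed, and a lower one may exist.

What, then, of the bonds at the transition state? GFN2-xTB yielded charges and Wiberg bond orders. Besides the two drawn changes, the bond from O3 to C5 in the phenoxide belongs in this account. The transition state shows C1-O3 with a bond order of 0.50 in the transition state, Cl7-C1 with a bond order of 0.87 and C5-O3 with a bond order of 1.19.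

The lengths need the outer structures as well, with Cl7-C1 at 1.75 Å in the path's first minimum and C1-O3 at 1.37 Å at the product end. The optimised transition state has C1-O3 measuring 1.77 Å at the transition state, and the forecast of 1.90 Å for C1-O3 turned out 0.13 Å too long. On the leaving side, the same structure shows Cl7-C1 of length 1.80 Å at the transition state, and the forecast of 1.95 Å for Cl7-C1 came out 0.15 Å too long. The potential approximates ωB97M-V in def2-TZVPD. The energy of the saddle point was lowered by three tenths of a kcal/mol, to agree with DFT on steps of this kind.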